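Question: how high is the barrier of the step `Cl[Si:7]Cl.CC(C)(C)[SiH:2](C)C>>CC(C)(C)[Si:2](C)(C)[SiH:7](Cl)Cl`, and what does that number depend on?

Start with the atoms as drawn. In `Cl[Si:7]Cl`, Si7 carries two chlorine atoms and has two bonds in all. In `C[SiH:2](C)C(C)(C)C`, Si2 has four bonds: one to a tert-butyl group, two to methyl groups and one to H2. On the right-hand side, the tert-butyl group and both methyl groups stay on Si2, and both chlorine atoms stay on Si7. Reading the two sides against each other, Si7-Si2 forms, Si7-H2 forms, and Si2-H2 breaks.

The step drawn here, read from left to right, is an insertion of a silylene into the Si-H bond of a hydrosilane.

This leaves several questions open. How high does the saddle point lie? How does that height vary from one kind of energy to the next? From which starting point is it counted? Where does the step end?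

Unless something else is named, an energy here is an electronic energy at ωB97M-V/def2-TZVP on geometries from B3LYP-D3(BJ)/def2-SVP in the gas phase and a barrier is counted from the separated molecules. For the bare electronic energy the calculation gives a barrier of 11.2 kcal/mol above the separated molecules, in electronic energy at ωB97M-V/def2-TZVP//B3LYP-D3(BJ)/def2-SVP in the gas phase.

What does zero-point energy do to this value? The step then has a barrier of 11.7 kcal/mol above the separated molecules, in electronic energy with zero-point energy at ωB97M-V/def2-TZVP//B3LYP-D3(BJ)/def2-SVP in the gas phase.

And enthalpy? Here the step comes out with a barrier of 11.5 kcal/mol above the separated molecules, in enthalpy at ωB97M-V/def2-TZVP//B3LYP-D3(BJ)/def2-SVP in the gas phase.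

And free energy? The computed saddle point now stands at a barrier of 23.3 kcal/mol above the separated molecules, in free energy (harmonic, 1 atm) at ωB97M-V/def2-TZVP//B3LYP-D3(BJ)/def2-SVP in the gas phase.

The treatment of low modes after Grimme gives each vibration an entropy between that of a harmonic oscillator and that of a free rotor, closer to the rotor the softer the vibration, while zero-point energy and enthalpy stay harmonic. With it, the step has a barrier of 24.4 kcal/mol above the separated molecules, in free energy (low modes after Grimme, 1 atm) at ωB97M-V/def2-TZVP//B3LYP-D3(BJ)/def2-SVP in the gas phase.

What remains is the standard state. For the harmonic treatment the calculation arrives at a barrier of 21.4 kcal/mol above the separated molecules, in free energy (harmonic, 1 M) at ωB97M-V/def2-TZVP//B3LYP-D3(BJ)/def2-SVP in the gas phase. For the treatment of low modes the value is a barrier of 22.5 kcal/mol above the separated molecules, in free energy (low modes after Grimme, 1 M) at ωB97M-V/def2-TZVP//B3LYP-D3(BJ)/def2-SVP in the gas phase.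

From where is the barrier counted? All values so far start from the separated molecules. The second starting point is the complex that the two partners form. From it the step has a barrier of 18.7 kcal/mol above the complex of the two partners, in electronic energy at ωB97M-V/def2-TZVP//B3LYP-D3(BJ)/def2-SVP in the gas phase. The same saddle point also carries a barrier of 18.7 kcal/mol above the complex of the two partners, in free energy (low modes after Grimme, 1 atm) at ωB97M-V/def2-TZVP//B3LYP-D3(BJ)/def2-SVP in the gas phase. Counted from the complex of the two partners the barrier in electronic energy at B3LYP-D3(BJ)/def2-SVP in the gas phase is 13.5 kcal/mol higher than counted from the separated molecules. The depth of the complex is no sharp number here: in a double-zeta basis close partners borrow each other's basis functions, and that lowers both the complex and the transition state by a few kcal/mol against the separated molecules.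

Where does the step lead? It leads to `CC(C)(C)[Si:2](C)(C)[SiH:7](Cl)Cl`, in which Si7 is bonded to Si2, the former H2 and two chlorine atoms.

The step has a reaction energy that comes to -26.2 kcal/mol between the minima at the two ends of the path, in electronic energy at ωB97M-V/def2-TZVP//B3LYP-D3(BJ)/def2-SVP in the gas phase.

The step has a reaction energy that comes to -24.6 kcal/mol between the minima at the two ends of the path, in electronic energy at B3LYP-D3(BJ)/def2-SVP in the gas phase.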